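I start with a ring of five atoms, the reacting atoms at the saddle point of this reaction: `Fc1ccc([N:5]=[N+:1]=[N-:6])cc1.CC(=O)OCC[C:7]#[CH:2]>>CC(=O)OCC[c:7]1[n:5](-c2ccc(F)cc2)[n:1][n:6][cH:2]1`. Around that ring run N5, N1, N6, C2 and C7. As drawn, from left to right, this step is a 1,3-dipolar cycloaddition of an azide to an alkyne.

Now the structures, atom by atom. N5 carries the fluorophenyl ring. N1 stands in the middle of the azide chain and bears the positive formal charge. N6 is the terminal nitrogen and bears the negative formal charge. On the other molecule, C2 is the alkyne end with its hydrogen, and C7 carries the two-carbon chain to the ester group. Two bonds form: N5-C7 and N6-C2. In the product these atoms make a five-membered ring with three nitrogens in a row. N5 and C7 stand side by side there, so the fluorophenyl ring and the chain are neighbours.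

I take the saddle point and the minima on both sides as optimised at B3LYP-D3(BJ)/def2-SVP. Every other level here is a single point on those geometries. Two questions stand open. How high is the barrier at each level? And how far does each value lie from the value at the geometry's own level?

Unless the sentence names something else, read every energy as electronic energy at B3LYP-D3(BJ)/def2-SVP in the gas phase and every barrier as measured from the separated molecules. I begin at the geometry's own level. The calculation arrives at a barrier that comes to 12.5 kcal/mol in electronic energy above the separated molecules at B3LYP-D3(BJ)/def2-SVP in the gas phase. And the energy of the whole step? The calculation has a reaction energy that comes to -73.0 kcal/mol in electronic energy between the separate, relaxed molecules of the two sides at B3LYP-D3(BJ)/def2-SVP in the gas phase.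

Next comes one functional with three basis sets, taken one at a time. The opening single point yields a barrier that comes to 17.2 kcal/mol in electronic energy above the separated molecules at M06-2X/6-31G(d)//B3LYP-D3(BJ)/def2-SVP in the gas phase. For the step as a whole it yields a reaction energy that comes to -77.4 kcal/mol in electronic energy between the separate, relaxed molecules of the two sides at M06-2X/6-31G(d)//B3LYP-D3(BJ)/def2-SVP in the gas phase. How far is that barrier from my starting value? Going from B3LYP-D3(BJ)/def2-SVP to M06-2X/6-31G(d)//B3LYP-D3(BJ)/def2-SVP, in electronic energy in the gas phase, raises the barrier, counted from the separated molecules, by 4.7 kcal/mol.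

What does the second basis set give? The calculation comes out with a barrier that comes to 19.1 kcal/mol in electronic energy above the separated molecules at M06-2X/6-311+G(d,p)//B3LYP-D3(BJ)/def2-SVP in the gas phase. Beside it stands a reaction energy that comes to -71.8 kcal/mol in electronic energy between the separate, relaxed molecules of the two sides at M06-2X/6-311+G(d,p)//B3LYP-D3(BJ)/def2-SVP in the gas phase. I note the shift and move on. Going from B3LYP-D3(BJ)/def2-SVP to M06-2X/6-311+G(d,p)//B3LYP-D3(BJ)/def2-SVP, in electronic energy in the gas phase, raises the barrier, counted from the separated molecules, by 6.6 kcal/mol.

Now the third basis set. This single point yields a barrier that comes to 22.8 kcal/mol in electronic energy above the separated molecules at M06-2X/def2-TZVP//B3LYP-D3(BJ)/def2-SVP in the gas phase. Its partner for the whole step is a reaction energy that comes to -68.1 kcal/mol in electronic energy between the separate, relaxed molecules of the two sides at M06-2X/def2-TZVP//B3LYP-D3(BJ)/def2-SVP in the gas phase. Again the shift. Going from B3LYP-D3(BJ)/def2-SVP to M06-2X/def2-TZVP//B3LYP-D3(BJ)/def2-SVP, in electronic energy in the gas phase, raises the barrier, counted from the separated molecules, by 10.3 kcal/mol.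

Last, a different functional on the same geometries. The calculation arrives at a barrier that comes to 17.1 kcal/mol in electronic energy above the separated molecules at PBE0-D3(BJ)/def2-TZVP//B3LYP-D3(BJ)/def2-SVP in the gas phase. For the whole step it has a reaction energy that comes to -74.9 kcal/mol in electronic energy between the separate, relaxed molecules of the two sides at PBE0-D3(BJ)/def2-TZVP//B3LYP-D3(BJ)/def2-SVP in the gas phase. One shift remains. Going from B3LYP-D3(BJ)/def2-SVP to PBE0-D3(BJ)/def2-TZVP//B3LYP-D3(BJ)/def2-SVP, in electronic energy in the gas phase, raises the barrier, counted from the separated molecules, by 4.6 kcal/mol.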